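The structures as drawn set the scene. In `C=C/[CH:9]=[CH:6]\[CH:5]=[CH:3]/[CH2:4]c1ccccc1Cl>>C=C[CH2:9]/[CH:6]=[CH:5]\[CH:3]=[CH:4]\c1ccccc1Cl`, C4 carries a chlorophenyl ring with its chlorine ortho to the point of attachment, and C9 carries a vinyl group. Between these two carbons lie C3, C5 and C6, so the reacting atoms form the chain C4-C3-C5-C6-C9. The bond H4-C4 breaks and the bond H4-C9 forms. C4-C3 and C5-C6 rise to double bonds, while C3-C5 and C6-C9 drop to single bonds. The step drawn here, read from left to right, is a [1,5]-sigmatropic hydrogen shift.

A forecaster reasoned from these structures alone that the chain would have to give up conformational freedom with the carbon-hydrogen bond partly broken. The aryl ring on C4 and the vinyl group on C9 were expected to delocalise partial radical or charge character at the two ends. The forecaster concluded that these groups would trim the barrier. On the energy of reaction, the forecaster argued that trading one alkene conjugation of the triene for aryl conjugation of the diene would be a net gain. The new trans double bond at the aryl ring was expected to help as well, so the product should lie below the reactant.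

The height of one saddle point can be quoted as several numbers, and this case allows a close look at them. Unless something else is named, an energy here is an electronic energy at ωB97M-V/def2-TZVP on geometries from B3LYP-D3(BJ)/def2-SVP in the gas phase, and a barrier is counted from the reactant at its lowest located minimum. The calculation arrives at a 39.6 kcal/mol barrier in electronic energy above the reactant at its lowest located minimum at ωB97M-V/def2-TZVP//B3LYP-D3(BJ)/def2-SVP in the gas phase. The blind forecast of 30.0 kcal/mol for the barrier in electronic energy above the reactant at its lowest located minimum at ωB97M-V/def2-TZVP//B3LYP-D3(BJ)/def2-SVP in the gas phase lies 9.6 kcal/mol under the calculated value.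

The zero of that count deserves a word. The minimum at the reactant end of the path is a starting point of its own. From there the calculation has a 33.8 kcal/mol barrier in electronic energy above the minimum at the reactant end of the path at ωB97M-V/def2-TZVP//B3LYP-D3(BJ)/def2-SVP in the gas phase.

Next comes the level of theory. Keeping the structures of the saddle point and of the minima on both sides as B3LYP-D3(BJ)/def2-SVP gave them, the barrier in electronic energy above the reactant at its lowest located minimum in the gas phase is 36.3 kcal/mol at B3LYP-D3(BJ)/def2-SVP, 38.0 kcal/mol at B3LYP-D3(BJ)/def2-TZVP, 38.8 kcal/mol at M06-2X/6-31G(d), 34.2 kcal/mol at PBE0-D3(BJ)/def2-SVP and 39.6 kcal/mol at ωB97M-V/def2-TZVP. Set against the level of the geometry itself, in electronic energy in the gas phase, the change from B3LYP-D3(BJ)/def2-SVP to B3LYP-D3(BJ)/def2-TZVP//B3LYP-D3(BJ)/def2-SVP raises the barrier, counted from the reactant at its lowest located minimum, by 1.6 kcal/mol. In the next comparison, in electronic energy in the gas phase, the change from B3LYP-D3(BJ)/def2-SVP to M06-2X/6-31G(d)//B3LYP-D3(BJ)/def2-SVP raises the barrier, counted from the reactant at its lowest located minimum, by 2.5 kcal/mol. And in the third, in electronic energy in the gas phase, the change from B3LYP-D3(BJ)/def2-SVP to PBE0-D3(BJ)/def2-SVP//B3LYP-D3(BJ)/def2-SVP lowers the barrier, counted from the reactant at its lowest located minimum, by 2.2 kcal/mol.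

The medium comes last, and going from the gas phase to a conductor-like polarizable continuum model of acetonitrile at B3LYP-D3(BJ)/def2-SVP, in electronic energy, raises the barrier, counted from the reactant at its lowest located minimum, by 1.1 kcal/mol. In a further continuum treatment, going from the gas phase to the SMD (solvation model based on density) continuum model of acetonitrile at B3LYP-D3(BJ)/def2-SVP, in electronic energy, raises the barrier, counted from the reactant at its lowest located minimum, by 1.1 kcal/mol. Turning to the other solvent, going from the gas phase to a conductor-like polarizable continuum model of toluene at B3LYP-D3(BJ)/def2-SVP, in electronic energy, moves the barrier, counted from the reactant at its lowest located minimum, by 0.6 kcal/mol, which counts as about the same. With its second model, going from the gas phase to the SMD (solvation model based on density) continuum model of toluene at B3LYP-D3(BJ)/def2-SVP, in electronic energy, moves the barrier, counted from the reactant at its lowest located minimum, by 0.4 kcal/mol, which counts as about the same.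

The step leads on to its product. The step comes with a reaction energy in electronic energy between the minima at the two ends of the path at ωB97M-V/def2-TZVP//B3LYP-D3(BJ)/def2-SVP in the gas phase that comes to -2.6 kcal/mol. The calculation adds a reaction energy in electronic energy between the minima at the two ends of the path at B3LYP-D3(BJ)/def2-SVP in the gas phase that comes to -3.1 kcal/mol. It also reports a reaction energy in electronic energy between the separate, relaxed molecules of the two sides at ωB97M-V/def2-TZVP//B3LYP-D3(BJ)/def2-SVP in the gas phase that comes to 1.9 kcal/mol. On that last figure, the blind forecast of -4.0 kcal/mol for the reaction energy in electronic energy between the separate, relaxed molecules of the two sides at ωB97M-V/def2-TZVP//B3LYP-D3(BJ)/def2-SVP in the gas phase lies 5.9 kcal/mol under the calculated value.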